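Bonds to make and break in `O=[C:5]([CH3:9])[CH2:4]CO>>O=[C:5]=[CH2:9].OC[CH3:4]`: C4-H9 forms, C9-H9 breaks and C5-C4 breaks. The steps classed with this one are steps that start from one molecule, taken from two public data sets and computed anew; they share one pattern of bonds with it: a carbon-hydrogen bond forms, a carbon-carbon bond breaks, a carbon-hydrogen bond breaks and a carbon-carbon single bond becomes a double bond. The class takes in which changing bonds share an atom and leaves out all else in a structure; in size the members go up to 10 non-hydrogen atoms.

Note to self, reading the drawing: the reactant `[CH3:9][C:5](=O)[CH2:4]CO` is an open-chain ketone with a hydroxyl group at the end of its chain. Carbonyl carbon C5 carries its oxygen and two carbon neighbours: C9, a methyl carbon, and C4, a methylene carbon. C4 is bonded to a second methylene carbon, which bears the hydroxyl group. H9 is one of the three hydrogens on C9. This hydrogen passes between two carbons that are each bonded to C5, and one molecule becomes two. At the saddle point the reacting atoms C4, C5, C9 and H9 form a ring of four atoms. New in the products: the C9-C5 bond rises to a double bond, giving ketene, `[CH2:9]=[C:5]=O`, whose C5 now has two neighbours, its oxygen and C9, and whose C9 bears two hydrogens. C4 now bears three hydrogens, the former H9 among them, as the methyl carbon of ethanol, `CCO`.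

Both barriers are electronic energies in the gas phase, counted from the minimum at the reactant end of the path, on geometries from B3LYP-D3(BJ)/def2-SVP. Between M06-2X/def2-TZVP and ωB97M-V/def2-TZVP this step's barrier moves by +1.4 kcal/mol: from 88.6 kcal/mol to 90.0 kcal/mol. The 309 steps of its class computed alike show +0.2 kcal/mol in the median for that change, eight of ten between -1.6 kcal/mol and +1.3 kcal/mol: this step lies over the upper end of that span. A small median move, +0.2 kcal/mol: the allowance is what to mind; take the barrier at M06-2X/def2-TZVP of a next step computed alike and add the median of its class; the barrier at ωB97M-V/def2-TZVP should lie within 1.8 kcal/mol of that: eight of ten or more of the counted steps lay inside. If nothing is added, this step's barrier at M06-2X/def2-TZVP is 1.4 kcal/mol off the one at ωB97M-V/def2-TZVP; adding the median gives 88.8 kcal/mol and leaves 1.2 kcal/mol: within the allowance; the allowance is the greater distance from the median to an end of the span, so a step past the end nearer the median may still lie within it. This step is itself among the 309 steps counted.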